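`N#C[C:8]#[N+:2][O-:5].CC(C)(C)[C:6](C1CC1)=[S:7]`

Start with what stays the same in both reactions. One partner is always `CC(C)(C)[C:6](C1CC1)=[S:7]`: C6 carries a tert-butyl group and a cyclopropyl ring and is double-bonded to S7. The other partner always holds the chain C8, N2, O5, with C8 triple-bonded to N2, a formal plus on N2 and a formal minus on O5. Here is the cyano reaction as drawn: `N#C[C:8]#[N+:2][O-:5].CC(C)(C)[C:6](C1CC1)=[S:7]>>CC(C)(C)[C@:6]1(C2CC2)[O:5][N:2]=[C:8](C#N)[S:7]1`. And here is the bromo reaction: `Br[C:8]#[N+:2][O-:5].CC(C)(C)[C:6](C1CC1)=[S:7]>>CC(C)(C)[C@:6]1(C2CC2)[O:5][N:2]=[C:8](Br)[S:7]1`. Read the two drawings and you see the same events in each. C8-S7 forms, O5-C6 forms in the same step, C8-N2 drops to a double bond, and S7-C6 drops to a single bond. The ring that closes holds five atoms: C6, O5, N2, C8 and S7.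

What differs, then? One group, the one on C8. The cyano member carries a cyano group there, and the bromo member a bromine atom. Where is that relative to the reacting atoms? Directly on one of them. C8 is one end of the new bond C8-S7.

That leaves you with some open questions. What happens to the barrier? What happens at C8 and S7, the two ends of the new bond? And what happens at O5 and C6, at the other new bond?

Take the barrier now, and read every energy from here on this way: unless something else is named, an energy here is an electronic energy at ωB97M-V/def2-TZVP on geometries from B3LYP-D3(BJ)/def2-SVP in the gas phase and a barrier is counted from the separated molecules. How high is it in each member? In the calculation, going from the cyano member to the bromo member lowers the barrier in electronic energy above the separated molecules at ωB97M-V/def2-TZVP//B3LYP-D3(BJ)/def2-SVP in the gas phase by 2.8 kcal/mol, from 6.4 kcal/mol to 3.6 kcal/mol.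

Now look at each transition state in turn. Before any charges, one definition: by bond order is meant the Wiberg bond order in the IAO basis, by charge the IAO charge, at B3LYP-D3(BJ)/def2-SVP. Where on the path do these structures stand? The transition state is early in both members.

Begin at C8, where the group is attached. What charge does that atom carry? The charge on C8 at the transition state of the bromo member, -0.12 e, is more negative than that at the transition state of the cyano member, -0.01 e. Move to S7, the atom joining C8. Here the charge on S7 at the transition state of the cyano member, -0.07 e, is more positive than that at the transition state of the bromo member, -0.11 e. Next comes the other new bond, from O5 to C6. At its oxygen end, the charge on O5 at the transition state of the cyano member, -0.29 e, is more positive than that at the transition state of the bromo member, -0.33 e.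

How far have the two forming bonds come, and what does C6 carry? The two members are about the same in the mean share of their change in bond order that the two forming bonds have made and the charge on C6, all at the transition state. How evenly do the bonds change? The synchronicity at the transition state of the bromo member, 0.85, is larger than that at the transition state of the cyano member, 0.76.

Where does the step end? The reaction energy in electronic energy between the separate, relaxed molecules of the two sides at ωB97M-V/def2-TZVP//B3LYP-D3(BJ)/def2-SVP in the gas phase for the cyano member, -46.4 kcal/mol, is higher than that for the bromo member, -52.2 kcal/mol.

Finally, back to the barriers, for you to hold beside the pair you have already seen: the barrier in electronic energy above the separated molecules at B3LYP-D3(BJ)/def2-SVP in the gas phase for the cyano member, 2.8 kcal/mol, is higher than that for the bromo member, -1.3 kcal/mol.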